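`O=[N+]([O-])c1ccc([C:1]2=[CH:4][C@@H:10]3[C:5](=O)[O:6][C@H:7]2[CH:8]=[CH:3]3)cc1>>O=[C:5]=[O:6].O=[N+]([O-])c1ccc(-[c:1]2[cH:7][cH:8][cH:3][cH:10][cH:4]2)cc1`

`O=[C:5]1[C@H:10]2[CH:3]=[CH:8][C@@H:7]([O:6]1)[CH:1]=[CH:4]2>>O=[C:5]=[O:6].[cH:10]1[cH:3][cH:8][cH:7][cH:1][cH:4]1`

The two reactions shown share their class: either one, taken from left to right as drawn, is a retro-Diels-Alder loss of carbon dioxide from the bicyclic adduct of a 2-pyrone and an alkyne.

One change separates the two left-hand structures: C1 carries a 4-nitrophenyl group in the 4-nitrophenyl member and a hydrogen in the hydrogen member. Left-hand side, for each member: one bicyclic molecule with bridgeheads C7 and C10 and three bridges between them. These are the double bond C4-C1, the double bond C3-C8, and the ester bridge O6-C5, where C5 bears the carbonyl oxygen. Right-hand side: two molecules. Carbon dioxide holds C5, O6 and the carbonyl oxygen. The other is a six-membered carbon ring running C1, C7, C8, C3, C10, C4: benzene in the hydrogen member, and that ring with the 4-nitrophenyl group on C1 in the 4-nitrophenyl member.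

Two bonds break, the same in both members: C10-C5 and C7-O6. No pair of atoms unbonded on the left-hand side is bonded on the right-hand side. O6-C5 rises to a double bond. C10-C3, C10-C4, C8-C7 and C7-C1 are single bonds on the left-hand side and gain double-bond character as ring bonds of the benzene ring. C3-C8 and C4-C1 are drawn double on the left-hand side and are ring bonds of that same ring on the right-hand side.

The changed group stands on C1 on both sides. C1 is an end of C4-C1 and of C7-C1, and it is bonded to C7, the ring atom of the broken C7-O6. C10, the ring atom of the broken C10-C5, is two bonds away from C1, through C4.

A reaction energy is, for both members, the difference between the separate, relaxed molecules of the two sides, left-hand side subtracted from right-hand side; structures are not part of the comparison: reactants and products are those optimised at B3LYP-D3(BJ)/def2-SVP for both levels; the reaction energies compared are electronic ones, for the gas phase; lower means more negative or less positive, and a lower member is named only where the two differ by more than 1.0 kcal/mol.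

The 4-nitrophenyl member has a reaction energy of -53.7 kcal/mol at B3LYP/def2-SVP, the hydrogen member one of -55.1 kcal/mol; the difference comes to 1.4 kcal/mol, and the lower value belongs to the hydrogen member.

For the reaction energy at B3LYP-D3(BJ)/def2-SVP the calculation returns -48.4 kcal/mol for the 4-nitrophenyl member and -50.0 kcal/mol for the hydrogen member, so that the hydrogen member lies 1.6 kcal/mol lower.

The difference, the hydrogen member's reaction energy less the 4-nitrophenyl member's, is what a formal exchange would cost or give: the hydrogen member's reaction forwards together with the 4-nitrophenyl member's backwards.

The shifts from B3LYP/def2-SVP to B3LYP-D3(BJ)/def2-SVP are +5.3 kcal/mol (the 4-nitrophenyl member) and +5.1 kcal/mol (the hydrogen member): the difference goes from -1.4 kcal/mol to -1.6 kcal/mol, a change of 0.2 kcal/mol.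

For 329 counted pairs from 247 reactions of the class, this change of level shifts a reaction energy by 5.8 kcal/mol and the difference within a pair by 0.2 kcal/mol, median sizes; in eight pairs out of ten the difference changes by at most 0.4 kcal/mol; a lower member can be named at B3LYP/def2-SVP in 251 pairs: at B3LYP-D3(BJ)/def2-SVP the same member is lower in 239, the other in none, and the call is too close in 12; this pair is one of the pairs counted for the class.

If a further pair from the class is to be judged, estimate the difference at B3LYP-D3(BJ)/def2-SVP by the one at B3LYP/def2-SVP; eight times out of ten the two lie within 0.4 kcal/mol; of the 251 ranked pairs the ranking survives in 239; single reaction energies are shifted at least twice as much, 5.8 kcal/mol against 0.2 kcal/mol in the median; the accuracy of either level is not what these counts test.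

Carried over unchanged, this pair's difference would be off by 0.2 kcal/mol, within the 0.4 kcal/mol allowed; the ranking is the same both times: the hydrogen member lies lower at B3LYP/def2-SVP and at B3LYP-D3(BJ)/def2-SVP.

How often such an estimate holds was counted on some computed cases of the class; for further cases it may hold less often.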